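`F[C:9](F)(F)[S@+:6]([CH2-:5])[CH2:4][CH3:7]`

Two structures differ here in one group, and that group sits directly on S6. S6 bears a formal positive charge and three carbons: the methylene C5 with its formal negative charge, the ethyl carbon C4, and the attached atom of the varied group. The varied group is trifluoromethyl in one member and 4-bromophenyl in the other: `[CH2-][S@+](CC)C(F)(F)F` and `[CH2-][S@+](CC)c1ccc(Br)cc1`.

What has to happen can be read off the reaction as drawn, `F[C:9](F)(F)[S@+:6]([CH2-:5])[CH2:4][CH3:7]>>F[C:9](F)(F)[S:6][CH3:5].[CH2:4]=[CH2:7]`. H7 passes from C7 to C5, the C4-S6 bond breaks, and C4-C7 rises to a double bond. Ethylene leaves, and the sulfur keeps C5 and the varied group. The varied group therefore stands on an atom with a breaking bond.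

What would a chemist forecast from this alone? The forecaster reasoned that C5 would act as an internal base and pull H7 off C7. It reasoned that the trifluoromethyl group would spread the negative charge on C5 more effectively than the 4-bromophenyl ring, and that this would leave a weaker base. The forecaster expected the abstraction of H7 to be the event that governs the barrier. The forecaster concluded that the trifluoromethyl member should face the higher barrier, with a moderate gap to the 4-bromophenyl member.

What follows is electronic energy at ωB97M-V/def2-TZVP on geometries from B3LYP-D3(BJ)/def2-SVP in the gas phase, with each barrier counted from the reactant at its lowest located minimum, wherever nothing else is named. As for the ranking of the two members, the blind forecast that the 4-bromophenyl member would have the lower barrier holds: the barrier in electronic energy above the reactant at its lowest located minimum at ωB97M-V/def2-TZVP//B3LYP-D3(BJ)/def2-SVP in the gas phase for the 4-bromophenyl member, 20.5 kcal/mol, is lower than that for the trifluoromethyl member, 21.9 kcal/mol. The blind forecast of 3.0 kcal/mol for the gap by which the 4-bromophenyl member would lie below the other, both barriers taken in electronic energy above the reactant at its lowest located minimum at ωB97M-V/def2-TZVP//B3LYP-D3(BJ)/def2-SVP in the gas phase, came out 1.6 kcal/mol too large, which counts as a hit.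

From one member to the other, the barrier in electronic energy above the reactant at its lowest located minimum at ωB97M-V/def2-TZVP//B3LYP-D3(BJ)/def2-SVP in the gas phase of the 4-bromophenyl member lies 1.4 kcal/mol below that of the trifluoromethyl member.

How do the two transition states compare, bond by bond? The varied group stands on S6. The bond to ask about next is C4-S6. By bond order is meant the Wiberg bond order in the IAO basis, at B3LYP-D3(BJ)/def2-SVP. C4-S6 at the transition state of the trifluoromethyl member, 2.35 Å, is longer than that bond at the transition state of the 4-bromophenyl member, 2.30 Å, and the share of its change in bond order that C4-S6 has made at the transition state of the trifluoromethyl member, 54%, is larger than that at the transition state of the 4-bromophenyl member, 48%.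

What of the hydrogen on its way to C5? H7-C5 at the transition state of the 4-bromophenyl member, 1.73 Å, is longer than that bond at the transition state of the trifluoromethyl member, 1.69 Å. For the remaining measures of the hydrogen transfer, the two members are about the same in the H7-C7 distance, the share of its change in bond order that H7-C5 has made and the share of its change in bond order that H7-C7 has made, all at the transition state.

How evenly do the bonds change inside each member? H7-C7 and H7-C5 are about equally far along at the transition state of the trifluoromethyl member, and C4-S6 is further along than H7-C7 at the transition state of the trifluoromethyl member. H7-C7 and H7-C5 are about equally far along at the transition state of the 4-bromophenyl member, and C4-S6 is further along than H7-C7 at the transition state of the 4-bromophenyl member. The transition state is early in both members.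

Where does each step end? The reaction energy in electronic energy between the separate, relaxed molecules of the two sides at ωB97M-V/def2-TZVP//B3LYP-D3(BJ)/def2-SVP in the gas phase for the trifluoromethyl member, -27.7 kcal/mol, is lower than that for the 4-bromophenyl member, -26.6 kcal/mol.

One more pair of barriers remains. The barrier in electronic energy above the reactant at its lowest located minimum at B3LYP-D3(BJ)/def2-SVP in the gas phase for the trifluoromethyl member, 13.3 kcal/mol, is higher than that for the 4-bromophenyl member, 12.0 kcal/mol.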